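What could the forecaster see, and what was hidden from it? It saw two drawn molecules, the product, and the list of bonds that change. It saw no energy, no geometry and no bond order. The reaction as drawn is `N#CC[N:8]=[N+:4]=[N-:2].CO/[CH:6]=[CH:5]/C>>CO[C@H:6]1[N:8](CC#N)[N:4]=[N:2][C@@H:5]1C`. For the names, partner A is `N#CC[N:8]=[N+:4]=[N-:2]`, which bears N2, N4 and N8, and partner B is `C/[CH:5]=[CH:6]/OC`, which bears C5 and C6. In the drawing N2 is the terminal nitrogen of the azide group and N8 is the nitrogen that bears the methylene group with its cyano group. C6 bears the methoxy group and C5 bears the methyl group. Two new bonds are drawn, N8-C6 and N2-C5, and the product is a ring of five atoms.

From this the forecaster reasoned toward four quantities. The forecaster thought that the methoxy group would push electron density onto C5. It reasoned that the cyano group would make the azide a better acceptor, with that character expected mainly at N2. The contact between N2 and C5 should therefore be the stronger one, and the forecaster expected that bond to be the shorter of the two at the saddle point. The forecaster argued that C6 would carry some positive character, so that its bond to N8 should stay longer. For the barrier, the forecaster reasoned that the pairing of the two substituents would bring the climb down. It thought that the bending of the azide would still have to be paid for. The geometry as a whole was expected to stand midway between the two ends of the path.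

What has to be known first? The geometry of the saddle point, bond by bond. For the contact at the terminal nitrogen, the optimised structure has N2-C5 measuring 2.09 Å at the transition state. The forecast of 2.10 Å for N2-C5 was 0.01 Å too long, which counts as a hit. The same bond ends as N2-C5 measuring 1.49 Å at the product end of the path. And the other contact? There the saddle point shows N8-C6 measuring 2.30 Å at the transition state. On this second distance, the forecast of 2.38 Å for N8-C6 was 0.08 Å too long, which counts as a hit.

A distance alone does not tell how much of a bond exists. For that a measure of bonding is needed, and its definition comes with it: the charges are IAO charges and the bond orders are of Wiberg's kind, in the IAO basis, at B3LYP-D3(BJ)/def2-SVP. By that measure, N2-C5 stands at 40% of its change in bond order at the transition state, and N8-C6 stands at 24% of its change in bond order. For both at once, the two forming bonds have made 32% of their change in bond order on average. Where on the path does that place the saddle point? The blind forecast that the transition state would be central does not hold: this is an early transition state.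

How high is the climb, and of what is it made? An energy needs a convention before it can be read: unless something else is named, an energy here is an electronic energy at ωB97M-V/def2-TZVP on geometries from B3LYP-D3(BJ)/def2-SVP in the gas phase, and a barrier is counted from the separated molecules. The azide has to change its shape on the way up, and the price can be asked for each partner separately. In the calculation, the electronic distortion energy of partner A at B3LYP-D3(BJ)/def2-SVP in the gas phase, 24.1 kcal/mol, is larger than that of partner B, 7.5 kcal/mol. Against these costs stands what the two distorted partners give back to each other: the 24.1 kcal/mol of electronic energy to distort partner A, the 7.5 kcal/mol of electronic energy to distort partner B and the electronic interaction energy of -21.3 kcal/mol between them add up to the barrier of 10.3 kcal/mol in electronic energy above the separated molecules at B3LYP-D3(BJ)/def2-SVP in the gas phase. That split belongs to the level of the geometries. What does the level of the convention say for the same saddle point? The calculation gives a barrier in electronic energy above the separated molecules at ωB97M-V/def2-TZVP//B3LYP-D3(BJ)/def2-SVP in the gas phase that comes to 17.4 kcal/mol. As to the height, the blind forecast of 16.5 kcal/mol for the barrier in electronic energy above the separated molecules at ωB97M-V/def2-TZVP//B3LYP-D3(BJ)/def2-SVP in the gas phase was 0.9 kcal/mol too low, which counts as a hit.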